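The methyl member is drawn as `C[S@@:6]([S:2][CH3:5])=[O:1]>>[CH2:5]=[S:2].C[S:6][OH:1]`, and the 4-bromophenyl member as `Brc1ccc([S@:6]([S:2][CH3:5])=[O:1])cc1>>[CH2:5]=[S:2].Brc1ccc([S:6][OH:1])cc1`.

One class holds both reactions shown: taken from left to right as drawn, either one is a syn elimination of a thiosulfinate over five centres, giving a thiocarbonyl compound and a sulfenic acid.

One group separates the two reactions: the group on S6 is methyl in the methyl member and 4-bromophenyl in the 4-bromophenyl member. Each left-hand side is one molecule, a thiosulfinate. Its S6 carries O1 by a double bond and S2 by a single bond, and S2 carries C5, the carbon that holds H5. Each right-hand side is two molecules. One is the thiocarbonyl compound, identical in both members, with C5 double-bonded to S2. The other is the sulfenic acid, in which S6 carries O1 and O1 carries the former H5. In both members, H5-O1 forms, H5-C5 breaks and S2-S6 breaks. As drawn, C5-S2 rises to a double bond and S6-O1 drops to a single bond. The changed group stands directly on S6, an atom whose bonds change, on the left-hand side and on the right-hand side, where it belongs to the sulfenic acid. In the 4-bromophenyl member a ring carbon is the atom bonded to S6, and the bromine stands on the ring carbon opposite that one, away from every atom whose bonds change.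

The structures of reactants and products were optimised once, at B3LYP-D3(BJ)/def2-SVP, and both levels use them; which member has the lower, that is the more negative, reaction energy is said only for differences above 1.0 kcal/mol; the reaction energies compared are electronic ones, for the gas phase; a reaction energy is, for both members, the difference between the separate, relaxed molecules of the two sides, left-hand side subtracted from right-hand side.

For the reaction energy at B3LYP/def2-SVP the calculation returns 15.9 kcal/mol for the methyl member and 13.8 kcal/mol for the 4-bromophenyl member: a difference of 2.1 kcal/mol, and the 4-bromophenyl member lies lower.

At B3LYP-D3(BJ)/def2-SVP, 21.3 kcal/mol is computed as the reaction energy of the methyl member, 20.7 kcal/mol as that of the 4-bromophenyl member: a difference of 0.6 kcal/mol, too close to call.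

The difference, the 4-bromophenyl member's reaction energy less the methyl member's, is what a formal exchange would cost or give: the 4-bromophenyl member's reaction forwards together with the methyl member's backwards.

On going from B3LYP/def2-SVP to B3LYP-D3(BJ)/def2-SVP the reaction energy of the methyl member shifts by +5.4 kcal/mol, the one of the 4-bromophenyl member by +6.9 kcal/mol; with its sign, the difference is -2.1 kcal/mol before and -0.6 kcal/mol after the change, 1.5 kcal/mol apart.

For this class the count runs over 64 pairs, which draw on 51 reactions: one reaction energy shifts by 6.9 kcal/mol and a pair's difference by 0.6 kcal/mol (median sizes); in eight pairs out of ten the difference changes by 1.0 kcal/mol at most; ranking is possible at B3LYP/def2-SVP for 53 pairs: at B3LYP-D3(BJ)/def2-SVP the ranking comes out the same in 49, opposite in none, too close to call in 4; this pair was itself counted.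

On a further pair from this class, carry the difference at B3LYP/def2-SVP over unchanged; eight times out of ten the difference at B3LYP-D3(BJ)/def2-SVP lies within 1.0 kcal/mol of that; the lower member stays the lower in 49 of 53 pairs that can be ranked; single reaction energies are shifted at least twice as much, 6.9 kcal/mol against 0.6 kcal/mol in the median; the counts compare one setting with the other and give no verdict on either level.

This pair: a change of 1.5 kcal/mol in the difference, outside the 1.0 kcal/mol that covers eight pairs in ten; and a ranking is possible at B3LYP/def2-SVP (the 4-bromophenyl member lower) but not at B3LYP-D3(BJ)/def2-SVP.

How often such an estimate holds was counted on some computed cases of the class; for further cases it may hold less often.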